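In the reaction as drawn, `c1ccc([C:8]2=[CH:9]C[CH:4]=[CH:5]2)cc1.[CH2:3]=[O:6]>>c1ccc([C:8]2=[CH:5][C@H:4]3C[C@@H:9]2[O:6][CH2:3]3)cc1`, a phenyl group stands on C8, an inner carbon of the diene, and C8 is bonded directly to the reacting atom C9. The other reacting ring carbon, C4, has C5 as its neighbour, and C5 bears one hydrogen. The step drawn here, read from left to right, is a hetero-Diels-Alder reaction of a diene with a heterodienophile.

The diene `[CH:4]1=[CH:5][C:8](c2ccccc2)=[CH:9]C1` is a five-membered carbon ring with double bonds at C8-C9 and C4-C5, joined through the single bond C5-C8. The fifth ring atom is an unlabelled methylene carbon bonded to both C4 and C9, so one carbon ties the two ends of the diene to each other. C4 and C9 each carry one hydrogen. The heterodienophile `[CH2:3]=[O:6]` is formaldehyde: C3 carries two hydrogens and a double bond to O6, and these are the only groups on either atom.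

Two bonds form. C4-C3 forms between a ring carbon and the carbon of formaldehyde, and C9-O6 forms between the other ring carbon and the oxygen. As drawn, the oxygen therefore goes to C9, the diene end bonded to the phenyl-bearing C8, and C3 goes to C4, the diene end bonded to C5. Within the diene, C4-C5 drops to a single bond, C8-C9 drops to a single bond, and C5-C8 rises to a double bond. In the heterodienophile, C3-O6 drops to a single bond.

The product `[CH:5]1=[C:8](c2ccccc2)[C@@H:9]2C[C@H:4]1[CH2:3][O:6]2` holds a new ring of six atoms, C3, C4, C5, C8, C9 and O6, spanned at C4 and C9 by the methylene bridge. C3 is now a methylene group between C4 and the ether oxygen O6, and the phenyl group stands on the new double bond to C5.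

Gas phase, electronic energies, barriers from the separated molecules; the geometries come from B3LYP-D3(BJ)/def2-SVP. -0.5 kcal/mol: by so much this step's barrier moves from M06-2X/def2-TZVP, 16.8 kcal/mol, to ωB97M-V/def2-TZVP, 16.3 kcal/mol. For that change the class's median is -0.2 kcal/mol over 638 steps computed alike; eight of ten lie between -1.2 kcal/mol and +0.8 kcal/mol; this step lies inside that span. Between M06-2X/def2-TZVP and ωB97M-V/def2-TZVP the class's median move is small, -0.2 kcal/mol: on a next step of this class computed alike it is the allowance that counts: 1.0 kcal/mol around the barrier at M06-2X/def2-TZVP with the median added, as in eight of ten or more of these steps. This step's own sum, 16.6 kcal/mol, misses its barrier at ωB97M-V/def2-TZVP by 0.3 kcal/mol: within the allowance.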